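`FC(F)(F)[C:5]#[N+:6][O-:8].C[C:7]1=[CH:3]CCC1=O>>C[C@@:7]12C(=O)CC[C@@H:3]1[O:8][N:6]=[C:5]2C(F)(F)F`

`FC(F)(F)[C:5]#[N+:6][O-:8].O=C1CC[CH:3]=[C:7]1Br>>O=C1CC[C@H:3]2[O:8][N:6]=[C:5](C(F)(F)F)[C@@:7]12Br`

The pair shown is made of two reactions of a single class: each time, from left to right as drawn, a 1,3-dipolar cycloaddition of a nitrile oxide to an alkene.

Both members share one partner on the left-hand side: the nitrile oxide `[O-:8][N+:6]#[C:5]C(F)(F)F`, with a trifluoromethyl group on C5, C5 triply bonded to N6, and N6 carrying O8. The other partner in each case is a five-membered ring ketone with one carbon-carbon double bond, C7-C3, where C7 is the ring carbon next to the carbonyl carbon and C3 carries a hydrogen. In the methyl member that partner is `C[C:7]1=[CH:3]CCC1=O`; in the bromo member it is `O=C1CC[CH:3]=[C:7]1Br`. The right-hand side of each reaction holds one molecule: `C[C@@:7]12C(=O)CC[C@@H:3]1[O:8][N:6]=[C:5]2C(F)(F)F` for the methyl member and `O=C1CC[C@H:3]2[O:8][N:6]=[C:5](C(F)(F)F)[C@@:7]12Br` for the bromo member. Two bonds are new there, C5-C7 and O8-C3. They close a second five-membered ring, made of C5, N6, O8, C3 and C7, which shares the C7-C3 edge with the ketone ring. C7-C3 drops to a single bond, and C5-N6 is a double bond on the right-hand side. The one group that is changed is the substituent on C7: a methyl group in the methyl member, a bromo group in the bromo member. It sits directly on C7, an atom whose bonds change, on both sides of each reaction.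

Both reaction energies are defined alike: the difference between the separate, relaxed molecules of the two sides, with the left-hand side subtracted; two reaction energies within 1.0 kcal/mol of each other are too close to call; otherwise the more negative one is named as the lower; the four numbers rest on the structures optimised at B3LYP-D3(BJ)/def2-SVP; what is compared throughout is the electronic reaction energy in the gas phase.

Taken at B3LYP/def2-SVP, the reaction energy is -35.1 kcal/mol in the methyl member's case and -33.6 kcal/mol in the bromo member's, so that the methyl member lies 1.5 kcal/mol lower.

At B3LYP-D3(BJ)/def2-SVP the methyl member shows a reaction energy of -43.6 kcal/mol, the bromo member one of -42.3 kcal/mol; the difference comes to 1.3 kcal/mol, and the lower value belongs to the methyl member.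

Subtracting the methyl member's reaction energy from the bromo member's gives the energy of a formal exchange: the bromo member's reaction forwards, the methyl member's backwards.

The methyl member's reaction energy shifts by -8.5 kcal/mol between B3LYP/def2-SVP and B3LYP-D3(BJ)/def2-SVP; the bromo member's shifts by -8.7 kcal/mol; the difference was +1.5 kcal/mol and becomes +1.3 kcal/mol: a change of 0.2 kcal/mol.

The count for this class covers 935 pairs built from 1,017 reactions: one reaction energy shifts by 7.4 kcal/mol and a pair's difference by 0.6 kcal/mol (median sizes); in eight pairs out of ten the difference changes by 1.2 kcal/mol at most; a lower member can be named at B3LYP/def2-SVP in 645 pairs: at B3LYP-D3(BJ)/def2-SVP the same member is lower in 575, the other in 8, and the call is too close in 62; this pair was itself counted for the class.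

Looking ahead to the next pair of this class, carry the difference at B3LYP/def2-SVP over unchanged; eight times out of ten the difference at B3LYP-D3(BJ)/def2-SVP lies within 1.2 kcal/mol of that; of the 645 ranked pairs the ranking survives in 575; one reaction energy alone shifts by 7.4 kcal/mol in the median, at least double the 0.6 kcal/mol of a difference; the accuracy of either level is not what these counts test.

Carried over unchanged, this pair's difference would be off by 0.2 kcal/mol, within the 1.2 kcal/mol allowed; at B3LYP/def2-SVP as at B3LYP-D3(BJ)/def2-SVP, the lower reaction energy belongs to the methyl member.

How often such an estimate holds was counted on some computed cases of the class; for further cases it may hold less often.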